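Note to self, drawing only: `CCO[C:3](=[CH2:9])[N-:7][N+:5]#[C:1]C>>CCO[C:3]1=[N:7][N:5]=[C:1](C)[CH2:9]1`. In the reactant, C1 carries a methyl group and a triple bond to N5, C9 is the unsubstituted methylene end of a carbon-carbon double bond, and its partner C3 bears the ethoxy group and N7.

The step drawn here, read from left to right, is a 1,5-electrocyclisation of an N-vinyl nitrile imine.

The reactant `[CH2:9]=[C:3]([N-:7][N+:5]#[C:1]C)OCC` is an open chain running C9, C3, N7, N5, C1, with a formal positive charge on N5 and a formal negative charge on N7. The product `CCO[C:3]1=[N:7][N:5]=[C:1](C)[CH2:9]1` has no formal charges. It is a five-membered ring with two adjacent nitrogens. C1-C9 is the new bond, and it closes the ring; no bond is lost outright. C3-C9 drops to a single bond, and N7-C3 rises to a double bond. C1-N5 is triple in the reactant and double in the product. C9 is now a ring methylene flanked by C1 and C3.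

One set of geometries, optimised at B3LYP-D3(BJ)/def2-SVP, serves both levels; the comparison is of electronic energies in the gas phase; reaction energies are differences between the reactant and the product, each at its lowest located minimum. This step's reaction energy reads -41.8 kcal/mol at B3LYP/def2-SVP and -43.3 kcal/mol at B3LYP-D3(BJ)/def2-SVP; that is a shift of -1.5 kcal/mol. In this class, with 133 steps counted, the same change of level shifts the reaction energy by -1.5 kcal/mol in the median, by -2.1 kcal/mol to -0.7 kcal/mol in eight of ten; this step, one of those counted, lies inside that span. With a further step of this class in hand, take 1.5 kcal/mol off the value at B3LYP/def2-SVP, and the result estimates its reaction energy at B3LYP-D3(BJ)/def2-SVP; the margin is 0.8 kcal/mol, that span's farthest reach from its median; the margin tells how well the one level can stand in for the other in this class, not how accurate either is. On this step -41.8 kcal/mol less 1.5 kcal/mol gives -43.3 kcal/mol, which is the value computed at B3LYP-D3(BJ)/def2-SVP to the tenth. On the same geometries the more reliable ωB97M-V/def2-TZVP gives this step a reaction energy of -54.3 kcal/mol.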